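`O=[C:6]1[CH:5]=[C:3](Cl)[C@H:2]1Br>>O=[C:6]=[CH:5]/[C:3](Cl)=[CH:2]/Br`

`O=[C:6]1[CH:5]=[C:3](Cl)[C@@H:2]1Oc1ccccc1>>O=[C:6]=[CH:5]/[C:3](Cl)=[CH:2]/Oc1ccccc1`

Each of the two reactions drawn here, read from left to right, is an electrocyclic ring opening of a cyclobutenone to a vinylketene.

Same in the bromo member and the phenoxy member: a four-membered carbocycle made of C6, C5, C3 and C2. C6 is the carbonyl carbon. C5 carries one hydrogen and is double-bonded to C3, and C3 carries the chlorine. C2 is the saturated ring carbon, with one hydrogen, and it closes the ring by bonding to C6. The bond changes are shared as well. C6-C2 breaks, which opens the ring, and no new bond forms between atoms that were apart. C5-C3 drops to a single bond. C6-C5 rises to a double bond, and so does C3-C2. Note to self: the one thing that differs is the group on C2. In the bromo member it is a bromine atom; in the phenoxy member it is a phenoxy group, attached through its oxygen. Either way the group sits directly on an atom of the breaking bond, and the chlorine on the neighbouring C3 is the same in both. Each product is an open-chain vinylketene, with the ketene unit at C6 and C5, and with C2 still holding its hydrogen and the bromine or the phenoxy group.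

No lower barrier is named where the two lie within 1.0 kcal/mol; both levels are asked on one set of geometries, optimised at B3LYP-D3(BJ)/def2-SVP; the two barriers have one kind of zero: the reactant at its lowest located minimum; all barriers here are electronic energies in the gas phase.

At B3LYP-D3(BJ)/def2-SVP one finds a barrier of 21.6 kcal/mol for the bromo member and of 19.9 kcal/mol for the phenoxy member; the phenoxy member's is the lower by 1.7 kcal/mol.

At ωB97M-V/def2-TZVP the barrier is 25.1 kcal/mol for the bromo member and 24.3 kcal/mol for the phenoxy member; at 0.8 kcal/mol apart the two are too close to call.

Between B3LYP-D3(BJ)/def2-SVP and ωB97M-V/def2-TZVP the two barriers move by +3.5 kcal/mol (the bromo member) and +4.4 kcal/mol (the phenoxy member); the gap, the phenoxy member's barrier less the bromo member's, goes from -1.7 kcal/mol to -0.8 kcal/mol: a move of 0.9 kcal/mol.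

Taking the counted pairs of the class together, 350 pairs of 307 reactions, the same change of level moves a barrier by 3.1 kcal/mol in the median and a pair's gap by 0.5 kcal/mol, sizes without sign; eight of ten gaps move by 0.9 kcal/mol or less; the order that is called at B3LYP-D3(BJ)/def2-SVP, in 237 pairs, stands at ωB97M-V/def2-TZVP in 192, is turned round in none and is too close to call in 45; this pair is among those counted.

If a further pair of this class is in question, the gap at B3LYP-D3(BJ)/def2-SVP stands for the gap at ωB97M-V/def2-TZVP, give or take 0.9 kcal/mol in eight cases of ten; a barrier by itself moves by 3.1 kcal/mol in the median, at least twice as far as a gap (0.5 kcal/mol); these numbers are on the change of level alone, not on how true either level is.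

The gap of this pair moves by 0.9 kcal/mol, which lies within the 0.9 kcal/mol of eight in ten; and the order that is called at B3LYP-D3(BJ)/def2-SVP cannot be called at ωB97M-V/def2-TZVP.

How often such an estimate holds was counted on some computed cases of the class; for further cases it may hold less often.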